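`Clc1cc[c:1]([N:3]=[N+:4]=[N-:9])[n:2]n1>>Clc1cc[c:1]2[n:3][n:4][n:9][n:2]2n1`

`c1cn[n:2][c:1]([N:3]=[N+:4]=[N-:9])c1>>c1cn[n:2]2[n:9][n:4][n:3][c:1]2c1`

The pair shown is made of two reactions of a single class: from left to right as drawn, an azide-tetrazole ring closure each time.

Notes to self: the chloro member and the hydrogen member share one skeleton. The left-hand side of each is a six-membered ring with two adjacent ring nitrogens and an azide chain on a ring carbon. That carbon is C1, its neighbour N2 is one of the two ring nitrogens, and the chain runs N3, N4, N9, with N3 on C1. The formal plus charge stands on N4, the formal minus charge on N9. The right-hand side of each is a bicycle: a five-membered ring fused to the six-membered ring, with no formal charges. C1 and N2 are the two atoms shared by the rings. The one new bond is N2-N9, and it closes the ring C1, N3, N4, N9, N2. No connection between atoms is gone; the two formal charges are gone, and C1-N3 gains double-bond character. The changed group: the chloro member has a chlorine atom on the ring carbon opposite C1, and the hydrogen member has a hydrogen atom there. On both sides this group sits further off from the atoms whose bonds change. Between its carbon and N2 stands the other ring nitrogen, and between its carbon and C1 stand two ring carbons.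

Lower means further towards the negative; at 1.0 kcal/mol or less apart, two reaction energies are too close to call; either member's reaction energy is a difference between the reactant and the product, each at its lowest located minimum: right-hand side less left-hand side; in the solvent model no structure is relaxed again: reactants and products stand as optimised in the gas phase; neither the kind of energy nor the level changes: each number is an electronic reaction energy at B3LYP-D3(BJ)/def2-SVP.

For the reaction energy in the gas phase the calculation returns -4.0 kcal/mol for the chloro member and -5.4 kcal/mol for the hydrogen member; the hydrogen member's reaction energy is the lower of the two, by 1.4 kcal/mol.

In a conductor-like polarizable continuum model of acetonitrile, -7.7 kcal/mol is computed as the reaction energy of the chloro member, -9.8 kcal/mol as that of the hydrogen member: a difference of 2.1 kcal/mol, and the hydrogen member lies lower.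

Run the hydrogen member's reaction forwards and the chloro member's backwards, on paper: the energy of that exchange is the hydrogen member's reaction energy less the chloro member's.

From the gas phase to the conductor-like model of acetonitrile, -3.7 kcal/mol is the shift of the chloro member's reaction energy and -4.4 kcal/mol that of the hydrogen member's; the difference reads -1.4 kcal/mol in the gas phase and -2.1 kcal/mol in the conductor-like model of acetonitrile and so changes by 0.7 kcal/mol.

The count for this class covers 217 pairs built from 176 reactions: 0.4 kcal/mol is the median size of a difference's change, 5.8 kcal/mol that of a reaction energy's shift; in eight pairs out of ten the change is 0.7 kcal/mol or less; ranking is possible in the gas phase for 57 pairs: in the conductor-like model of acetonitrile the ranking comes out the same in 43, opposite in none, too close to call in 14; this pair is part of that count.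

If the pair is a new one of this class, the difference in the gas phase is kept as the estimate in the conductor-like model of acetonitrile, with 0.7 kcal/mol either way covering eight cases out of ten; the ranking is kept in 43 of 57 ranked pairs; the 0.4 kcal/mol of a difference compares with 5.8 kcal/mol for a reaction energy on its own: at least double; the counts compare one setting with the other and give no verdict on the continuum model.

Carried over unchanged, this pair's difference would be off by 0.7 kcal/mol, within the 0.7 kcal/mol allowed; the ranking is the same both times: the hydrogen member lies lower in the gas phase and in the conductor-like model of acetonitrile.

How often such an estimate holds was counted on some computed cases of the class; for further cases it may hold less often.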